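What sits at the reacting atoms? In `CO/[CH:5]=[CH:1]/[CH2:4][SiH:8](C)C` a methoxy group stands on C5, a double bond joins C5 to C1, and the methylene carbon C4 links C1 to Si8, which carries one hydrogen and two methyl groups. The other side is `CO[C@@H:5]([CH:1]=[CH2:4])[SiH:8](C)C`. As drawn, from left to right, this step is a 1,3-silyl shift of an allylsilane.

Which bonds are new and which are gone? Si8 passes from C4 to C5: Si8-C5 forms and Si8-C4 breaks. Within the three-carbon chain, C4-C1 rises to a double bond and C1-C5 drops to a single bond.

What do the ends of that chain carry on the product side? C4 is now the terminal methylene carbon of a vinyl group completed by C1. C5 has four different partners, namely hydrogen, the methoxy oxygen, C1 and Si8, and is drawn as a stereocentre with one defined configuration.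

Reaction energies are differences between the reactant and the product, each at its lowest located minimum; electronic energies in the gas phase are used throughout; the geometries come from B3LYP-D3(BJ)/def2-SVP and stay the same at both levels. This step's reaction energy is 8.6 kcal/mol at B3LYP/def2-SVP and 8.2 kcal/mol at B3LYP-D3(BJ)/def2-SVP, a shift of -0.4 kcal/mol. Among the 227 steps counted for this class, the same change of level shifts the reaction energy by -2.0 kcal/mol in the median, by -2.8 kcal/mol to -0.7 kcal/mol in eight of ten; this step, one of those counted, lies over that span. For a further step of this class, take 2.0 kcal/mol off its reaction energy at B3LYP/def2-SVP to estimate the one at B3LYP-D3(BJ)/def2-SVP, with a margin of 1.3 kcal/mol, that span's farthest reach from its median; it is the shift's spread that the margin measures: how near either level comes to the true value is another matter. This step by the rule: 8.6 kcal/mol less 2.0 kcal/mol comes to 6.6 kcal/mol; at B3LYP-D3(BJ)/def2-SVP the calculation gives 8.2 kcal/mol, a gap of 1.6 kcal/mol, outside the margin.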